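Question: for the rearrangement `C=[C:6]([CH:7]=[C:2](N)N)[CH:1](C)N>>C=[C:6]=[CH:7][C:2](N)(N)[CH:1](C)N`, what would a reader of the structures alone foresee for the barrier, for the two partial bonds and for the position of the transition state, and what does the calculation give?

The forecaster pictured the step as an alkyl carbon changing its partner from one terminus of a three-carbon unsaturated unit to the other. It reasoned that the migrating carbon would sit between both termini at the saddle point, bound partially to each by a stretched bond. The forecaster argued that the amino group on the migrating carbon should help, because its lone pair could feed the electron deficiency arising there. It thought that the shift would thereby take on dipolar character, with a cation-like migrating fragment and an anion-like three-carbon unit. The forecaster mistakenly judged that the two amino groups on the receiving carbon would make it the terminus where such a fragment would rather land; in fact they make the neighbouring carbon, C7, the nucleophilic one. The forecaster concluded that the barrier should therefore lie under that of a purely pericyclic alkyl shift. The forecaster assumed that the product would be the less stable side, since conjugation would be given up and an allene made. The forecaster inferred that the transition state should be late, with the forming bond the shorter of the two partial bonds.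

Now the structures as drawn. The reactant is `C=[C:6]([CH:7]=[C:2](N)N)[CH:1](C)N` and the product is `C=[C:6]=[CH:7][C:2](N)(N)[CH:1](C)N`. C1 carries a methyl group and an amino group on both sides. C1-C6 breaks and C1-C2 forms. C6-C7 rises to a double bond, which makes C6 the middle carbon of an allene in the product. C2-C7 drops to a single bond, and C2 keeps its two amino groups. The reacting atoms C1, C6, C7 and C2 make up a ring of four atoms at the transition state.

The geometry comes next. The calculation gives lengths of 2.67 Å for C1-C2 and 2.39 Å for C1-C6 at the transition state. For the electronic side of the picture, by bond order is meant the Wiberg bond order in the IAO basis, by charge the IAO charge, at B3LYP-D3(BJ)/def2-SVP on the data set's geometries. On the share of change in each bond: C1-C2 stands at 20% of its change in bond order at the transition state, and C1-C6 stands at 69% of its change in bond order. The two bonds of the three-carbon unit appear as C6-C7 with a bond order of 1.76 and C2-C7 with a bond order of 1.06. The charges at the migrating carbon and at its new partner come out as C1 with a charge of -0.21 e and C2 with a charge of 0.30 e. Judged by these atomic charges, the forecast of a cation-like migrating fragment and an anion-like three-carbon unit does not hold. For the average over the two bonds, the two forming and breaking bonds have made 45% of their change in bond order on average.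

The question of height remains, and here energies are given in electronic energy at B3LYP-D3/TZVP in the gas phase, unless something else is named, and a barrier is counted from the reactant as the data set optimised it on its own. Bond orders and charges are ours, at B3LYP-D3(BJ)/def2-SVP on the geometries of the RGD1 data set; the energies are that set's own, at B3LYP-D3/TZVP; the set assigned the saddle point to this reaction with a trained classifier, and it reports no path followed from it at a DFT level. The calculation gives a barrier of 91.2 kcal/mol in electronic energy at B3LYP-D3/TZVP in the gas phase (above the reactant as the data set optimised it on its own). Between the two sides it gives a reaction energy of 23.2 kcal/mol in electronic energy at B3LYP-D3/TZVP in the gas phase (between the molecules of the two sides, each as the data set optimised it on its own). For the back reaction it gives a reverse barrier of 68.0 kcal/mol in electronic energy at B3LYP-D3/TZVP in the gas phase (above the product as the data set optimised it on its own).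

The verdicts follow, item by item. On the forming bond: the blind forecast of 2.15 Å for C1-C2 at the transition state is 0.52 Å shorter than the calculated value. On the breaking bond: the forecast of 2.30 Å for C1-C6 is 0.09 Å shorter than the calculated value and counts as a hit. On the position of the saddle point: the blind forecast that the transition state would be late does not hold: this is a central transition state. On the height: the blind forecast of 46.0 kcal/mol for the barrier in electronic energy at B3LYP-D3/TZVP in the gas phase (above the reactant as the data set optimised it on its own) lies 45.2 kcal/mol under the calculated value.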